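Notes on one saddle point and its many barriers. Start with the ketone `C[Si](C)(C)[C:1]1=[CH:9][C@H:2](C)[C:8](=[O:4])[CH2:3]1`. The ketone is a five-membered ring. C1 carries the trimethylsilyl group and is double-bonded to C9, which has one hydrogen. C2 carries a methyl group and one hydrogen, and it is bonded to the carbonyl carbon C8. The other neighbour of C8 is the methylene carbon C3, which is joined to C1.

The whole step as drawn: `C[Si](C)(C)[C:1]1=[CH:9][C@H:2](C)[C:8](=[O:4])[CH2:3]1>>C[Si](C)(C)[C:1](/[CH:9]=[CH:2]\C)=[CH2:3].[C-:8]#[O+:4]`. Reading one side against the other, C2-C8 breaks and C3-C8 breaks, so C8 and O4 leave as carbon monoxide. C2-C9 rises to a double bond, C1-C3 rises to a double bond, C8-O4 rises to a triple bond, and C9-C1 drops to a single bond. The open chain keeps the trimethylsilyl group on C1 and the methyl group on C2.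

The step drawn here, read from left to right, is a cheletropic loss of carbon monoxide from a cyclic ketone to a diene.

Open questions for later me: how high is the saddle point above the ketone? How far does that number move from one kind of energy to the next? Where does the count start?

Convention first: barriers are counted from the reactant at its lowest located minimum; unless something else is named they are given in electronic energy, in the gas phase, at ωB97M-V/def2-TZVP//B3LYP-D3(BJ)/def2-SVP. The saddle point of this ketone has a 60.4 kcal/mol barrier in electronic energy above the reactant at its lowest located minimum at ωB97M-V/def2-TZVP//B3LYP-D3(BJ)/def2-SVP in the gas phase.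

Now the ladder of energy kinds, one rung at a time. With zero-point energy in the count, the step has a 57.8 kcal/mol barrier in electronic energy with zero-point energy above the reactant at its lowest located minimum at ωB97M-V/def2-TZVP//B3LYP-D3(BJ)/def2-SVP in the gas phase. Enthalpy is the next rung, and there the calculation finds a 58.3 kcal/mol barrier in enthalpy above the reactant at its lowest located minimum at ωB97M-V/def2-TZVP//B3LYP-D3(BJ)/def2-SVP in the gas phase. Free energy comes next, with a 57.1 kcal/mol barrier in free energy (harmonic, 1 atm) above the reactant at its lowest located minimum at ωB97M-V/def2-TZVP//B3LYP-D3(BJ)/def2-SVP in the gas phase. Treating the low modes after Grimme gives a 57.3 kcal/mol barrier in free energy (low modes after Grimme, 1 atm) above the reactant at its lowest located minimum at ωB97M-V/def2-TZVP//B3LYP-D3(BJ)/def2-SVP in the gas phase.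

One rung remains. The standard state of a free energy names the reference concentration of each dissolved species, the amount per volume at which its free energy is quoted. On that reference, the harmonic treatment gives a 57.1 kcal/mol barrier in free energy (harmonic, 1 M) above the reactant at its lowest located minimum at ωB97M-V/def2-TZVP//B3LYP-D3(BJ)/def2-SVP in the gas phase. The treatment after Grimme gives a 57.3 kcal/mol barrier in free energy (low modes after Grimme, 1 M) above the reactant at its lowest located minimum at ωB97M-V/def2-TZVP//B3LYP-D3(BJ)/def2-SVP in the gas phase.

Back to the starting point of the count. Everything so far starts at the reactant at its lowest located minimum. The minimum at the reactant end of the path is a starting point of its own. Counted from there, the saddle point has a 60.4 kcal/mol barrier in electronic energy above the minimum at the reactant end of the path at ωB97M-V/def2-TZVP//B3LYP-D3(BJ)/def2-SVP in the gas phase.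

Now where the step leads: to the diene and carbon monoxide. The step shows a reaction energy of 29.6 kcal/mol in electronic energy between the minima at the two ends of the path at B3LYP-D3(BJ)/def2-SVP in the gas phase. It also has a reaction energy of 25.9 kcal/mol in electronic energy between the minima at the two ends of the path at ωB97M-V/def2-TZVP//B3LYP-D3(BJ)/def2-SVP in the gas phase.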